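As drawn, `C/[N:9]=[C:3](\[S:4]C(F)(F)F)[C:7](C)=[C:1]=O>>C[N:9]=[C:3]=[C:7](C)[C:1](=O)[S:4]C(F)(F)F` places a trifluoromethyl group on S4 and a methyl group on each of N9 and C7. On the reactant side S4 is bonded to C3, which also carries N9 through a double bond and is joined to C7 by a single bond. C7 is in turn doubly bonded to C1, the ketene carbon that bears the oxygen. Across the arrow, S4-C1 forms and S4-C3 breaks, while C3-C7 rises to a double bond and C7-C1 drops to a single bond. As drawn, from left to right, this step is a 1,3-shift that turns an imidoylketene into an oxoketenimine.

From the structures one would expect C1 to be strongly electrophilic. The forecaster reasoned that a lone pair on S4 would add to C1 while the bond from S4 to C3 stayed largely intact. S4-C3 should lengthen decisively only once the new bond had substantially developed. The forecaster therefore expected S4-C1 to change before S4-C3, on a path of two stages passing through a single saddle point. The trifluoromethyl group was thought to weaken S4 as a nucleophile and to make it a better leaving group from C3. The forecaster judged that the shift would be geometrically demanding and that its barrier would be moderate. The transition state should lie roughly midway between the two ends.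

For the energies that follow, unless something else is named, an energy here is an electronic energy at B3LYP-D3(BJ)/def2-SVP in the gas phase, and a barrier is counted from the minimum at the reactant end of the path. Bond orders are Wiberg bond orders in the IAO basis. The atoms to watch along the path are S4, C1 and C3. 24% into the stretch of the path in which the bonds change, the electronic energy at B3LYP-D3(BJ)/def2-SVP in the gas phase stands at 7.5 kcal/mol above the minimum at the reactant end of the path; S4-C1 is 2.43 Å long (bond order 0.23), S4-C3 is 2.02 Å long (0.72).

Where does the transition state lie? The transition state comes at 51% of the stretch of the path in which the bonds change. The blind forecast that the transition state would be central holds: the two forming and breaking bonds have made 58% of their change in bond order at the transition state, on average: by that measure (under 40% early, over 60% late) it is central; where it lies on the way, in per cent of the stretch, is another measure.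

Do the bonds change together or one after the other? The blind forecast that S4-C1 would change before S4-C3 along the path stays open: the calculation does not settle it. In the calculation, S4-C1 is half changed at 44% of the stretch of the path in which the bonds change, and S4-C3 is half changed at 47% of that stretch. As to the shape of the path, the blind forecast that the path would run in two stages does not hold: along the path the bonds change in one stage.

The saddle point itself remains to be weighed. The climb to it comes out as a barrier in electronic energy above the minimum at the reactant end of the path at ωB97M-V/def2-TZVP//B3LYP-D3(BJ)/def2-SVP in the gas phase that comes to 17.5 kcal/mol. Beside that stands a barrier in electronic energy above the minimum at the reactant end of the path at B3LYP-D3(BJ)/def2-SVP in the gas phase that comes to 11.8 kcal/mol. The blind forecast of 24.0 kcal/mol for the barrier in electronic energy above the minimum at the reactant end of the path at B3LYP-D3(BJ)/def2-SVP in the gas phase was 12.2 kcal/mol too high.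

Further on, the atoms to read are again S4, C1 and C3. 73% into the stretch of the path in which the bonds change, the electronic energy at B3LYP-D3(BJ)/def2-SVP in the gas phase stands at 9.3 kcal/mol above the minimum at the reactant end of the path; S4-C1 is 2.03 Å long (bond order 0.69), S4-C3 is 2.58 Å long (0.14). At 73% of that stretch the path is not yet at its end: the energy there lies 7.9 kcal/mol above the minimum at the product end of the path. The calculation gives a reaction energy of 1.4 kcal/mol in electronic energy between the minima at the two ends of the path at B3LYP-D3(BJ)/def2-SVP in the gas phase.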